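`C[C:5](=[O:3])[C@@H:8](C1OCCO1)[SiH3:9]>>C/[C:5]([O:3][SiH3:9])=[CH:8]\C1OCCO1`

`C[C:5](=[O:3])[C@@H:8](c1ccncc1)[SiH3:9]>>C/[C:5]([O:3][SiH3:9])=[CH:8]\c1ccncc1`

The pair shown is made of two reactions of a single class: from left to right as drawn, a 1,3-shift of a silyl group from carbon to oxygen each time.

The 1,3-dioxolan-2-yl member and the 4-pyridyl member both have a methyl ketone on the left-hand side and a silyl enol ether on the right-hand side. On the left-hand side, C5 carries the methyl group and a double bond to O3, and its neighbour C8 holds a hydrogen, the silyl group with Si9, and one other group. The right-hand side has a new bond, Si9-O3, and the Si9-C8 bond is lost. C5-O3 drops to a single bond, and C8-C5 rises to a double bond. The one thing changed from one member to the other is that other group on C8. In the 1,3-dioxolan-2-yl member it is a five-membered ring with two oxygens, attached through the ring carbon between those oxygens. In the 4-pyridyl member it is a six-membered ring with one nitrogen, attached through the ring carbon opposite that nitrogen. On both sides of each reaction, this group is bonded directly to C8, an atom whose bonds change.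

Both reaction energies are defined alike: the difference between the reactant and the product, each at its lowest located minimum, with the left-hand side subtracted; two reaction energies within 1.0 kcal/mol of each other are too close to call; otherwise the more negative one is named as the lower; reactants and products keep the structures optimised at B3LYP-D3(BJ)/def2-SVP, where their harmonic frequencies are computed as well; only the kind of energy changes; level and medium stay B3LYP-D3(BJ)/def2-SVP and the gas phase; the conditions behind a free energy are an ideal gas at 1 atm for each molecule, and 298.15 K.

The reaction energies in electronic energy are -3.5 kcal/mol (the 1,3-dioxolan-2-yl member) and -8.5 kcal/mol (the 4-pyridyl member); the difference comes to 5.0 kcal/mol, and the lower value belongs to the 4-pyridyl member.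

For the reaction energy in free energy the calculation returns -3.2 kcal/mol for the 1,3-dioxolan-2-yl member and -7.4 kcal/mol for the 4-pyridyl member; the 4-pyridyl member's reaction energy is the lower of the two, by 4.2 kcal/mol.

The 4-pyridyl member's reaction energy less the 1,3-dioxolan-2-yl member's equals the energy of an exchange on paper, in which the 4-pyridyl member's reaction runs forwards and the 1,3-dioxolan-2-yl member's backwards.

The shifts from electronic energy to free energy are +0.3 kcal/mol (the 1,3-dioxolan-2-yl member) and +1.1 kcal/mol (the 4-pyridyl member): the difference goes from -5.0 kcal/mol to -4.2 kcal/mol, a change of 0.8 kcal/mol.

In this class, where 196 pairs of 185 reactions are counted, a pair's difference changes by a median of 0.6 kcal/mol, against 0.5 kcal/mol for a reaction energy alone, both as sizes; in eight pairs out of ten the change is 1.2 kcal/mol or less; a lower member can be named in electronic energy in 145 pairs: in free energy the same member is lower in 136, the other in none, and the call is too close in 9; this pair is part of that count.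

On a further pair from this class, no correction is applied: the difference in electronic energy is taken over in free energy, and eight times out of ten that misses by 1.2 kcal/mol or less; in 136 of the 145 ranked pairs the lower member stays the same; for a single reaction energy the median shift, 0.5 kcal/mol, is not above the 0.6 kcal/mol by which a difference changes; what is measured is the change of the kind of energy, not the error of the harmonic treatment.

This pair's own difference changes by 0.8 kcal/mol between the two settings, within the rule's 1.2 kcal/mol; in electronic energy as in free energy, the lower reaction energy belongs to the 4-pyridyl member.

How often such an estimate holds was counted on some computed cases of the class; for further cases it may hold less often.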